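What the forecaster could see were the structures, the bonds that change, the level, the medium and the question asked. It saw no energy, no length and no charge from the calculation. The step before it was this: `[BH3-:7][NH3+:6].COc1cccc([C:1](C(F)F)=[O:9])c1>>[BH2:7][NH2:6].COc1cccc([C@H:1](C(F)F)[OH:9])c1`. The step drawn here, read from left to right, is a transfer of two hydrogens from an amine borane to a carbonyl group. Partner A is `[BH3-:7][NH3+:6]`, which bears H7, H6, N6 and B7, and partner B is `COc1cccc([C:1](=[O:9])C(F)F)c1`, which bears C1 and O9.

What do the structures show? In partner A, H7 sits on B7, H6 sits on N6, and B7 is bonded to N6. In partner B, C1 carries O9, a difluoromethyl group and a benzene ring with a methoxy group. H7 has to pass from B7 to C1, and H6 has to pass from N6 to O9.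

How high should the barrier be? The forecaster reasoned that the difluoromethyl group would pull electron density from C1. That carbon should then take up a hydride more readily than the carbon of a plain ketone. It judged that the methoxy group would leave this electrophilicity intact. The barrier above the preformed complex should then lie lower than for an unactivated ketone.

What should the transition state look like? An activated acceptor should commit the system before the hydride has travelled far. H7-C1 should therefore still be long at the saddle point. The forecaster expected the proton to trail the hydride. H6-N6 should then stretch little from its normal value. The forecaster concluded that the transition state would be early.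

Now the calculation, and the hydride comes up for inspection. At the carbon end the optimised structure has H7-C1 at 1.41 Å at the transition state; the forecast of 1.48 Å for H7-C1 is 0.07 Å longer than the calculated value and counts as a hit. The alcohol at the close of the path has H7-C1 at 1.11 Å at the product end of the path.

And the proton? Partner A starts with H6-N6 at 1.03 Å at the reactant end of the path. The computed geometry then has H6-N6 at 1.12 Å at the transition state; the forecast of 1.08 Å for H6-N6 is 0.04 Å shorter than the calculated value and counts as a hit.

What of the other two bonds to these hydrogens? The calculation has B7-H7 at 1.36 Å and H6-O9 at 1.41 Å.

Does the path stop anywhere on the way? The path has a single stage.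

How far has each bond come at the saddle point? The charges are IAO charges and the bond orders are of Wiberg's kind, in the IAO basis, at B3LYP-D3(BJ)/def2-SVP. H7-C1 stands at 42% of its change in bond order at the transition state, and B7-H7 stands at 46% of its change in bond order. H6-O9 stands at 27% of its change in bond order, and H6-N6 stands at 27% of its change in bond order. The four forming and breaking bonds have made 35% of their change in bond order on average, with a synchronicity of 0.84 at the transition state. The blind forecast that the transition state would be early holds: the saddle point is early.

What do the two atoms of the boron-hydrogen bond carry? B7 has -0.34 e on B7 at the reactant end of the path and -0.16 e on B7 at the transition state. H7 has -0.05 e on H7 at the reactant end of the path and 0.04 e on H7 at the transition state.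

Which pair of frontier orbitals lies closer? Partner A has the HOMO of partner A at -7.4 eV at B3LYP-D3(BJ)/def2-SVP, and partner B has the LUMO of partner B at -2.2 eV at B3LYP-D3(BJ)/def2-SVP. The gap from the HOMO of partner A to the LUMO of partner B at B3LYP-D3(BJ)/def2-SVP, 5.2 eV, is smaller than the gap from the HOMO of partner B to the LUMO of partner A at B3LYP-D3(BJ)/def2-SVP, 6.8 eV.

Last, how high is the climb? Barriers are counted from the complex of the two partners; unless something else is named they are given in free energy (harmonic, 1 M), in the gas phase, at ωB97X-D/def2-TZVP//B3LYP-D3(BJ)/def2-SVP. Across the step the calculation arrives at a -22.5 kcal/mol reaction energy in free energy (harmonic, 1 M) between the minima at the two ends of the path at ωB97X-D/def2-TZVP//B3LYP-D3(BJ)/def2-SVP in the gas phase. For the climb to the transition state it gives a barrier in free energy (harmonic, 1 M) above the complex of the two partners at ωB97X-D/def2-TZVP//B3LYP-D3(BJ)/def2-SVP in the gas phase that comes to 9.0 kcal/mol. The blind forecast of 19.0 kcal/mol for the barrier in free energy (harmonic, 1 M) above the complex of the two partners at ωB97X-D/def2-TZVP//B3LYP-D3(BJ)/def2-SVP in the gas phase lies 10.0 kcal/mol over the calculated value.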